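The aldehyde group of `[CH3:8]OCC[CH:7]=[O:6]` ends in C7, which carries O6 by a double bond and also bears one hydrogen. Two methylene groups link C7 to an ether oxygen, and that oxygen bears a methyl group, whose carbon is C8 and one of whose hydrogens is H8. The step is drawn as `C(C[CH:7]=[O:6])O[CH3:8]>>C1C[C@@H:7]([OH:6])[CH2:8]O1`, and its product is `[OH:6][C@@H:7]1CCO[CH2:8]1`. The steps classed with this one are steps that start from one molecule, taken from two public data sets and computed anew; they share one pattern of bonds with it: a carbon-carbon bond forms, a hydrogen-oxygen bond forms, a carbon-hydrogen bond breaks and a carbon-oxygen double bond becomes a single bond. Membership goes by the changing bonds and by which of them share an atom, not by what else the molecule bears; the largest member has 10 non-hydrogen atoms. The reactant is an open chain, and C7 and C8 stand at its two ends, with the two methylene groups and the ether oxygen between them. The oxygen of the ether is thus the one heteroatom attached to C8, while C7 has O6 as its one heteroatom. The bond C8-H8 breaks, and the former H8 is bonded to O6 in the new bond O6-H8. The new bond C8-C7 joins the methyl carbon to the carbonyl carbon. C7-O6 drops to a single bond. At the saddle point, the reacting atoms C8, H8, O6 and C7 form a ring of four atoms. The product contains a new five-membered ring of C7, C8, the ether oxygen and the two methylene carbons. In this ring, C7 bears a hydroxyl group and one hydrogen, with its configuration drawn as defined, and C8 is a methylene group bonded to the ether oxygen. One level throughout, B3LYP-D3(BJ)/def2-SVP, geometries and harmonic frequencies included; 298.15 K, an ideal gas at 1 atm; in this class one molecule passes through the saddle point; each barrier is taken from the minimum at the reactant end of the path. To the electronic barrier are added the changes in zero-point energy and thermal enthalpy and the entropy term, which is minus the temperature times the change in entropy. -1.3 kcal/mol: that is the correction of this step, whose barrier is 79.0 kcal/mol in electronic energy and 77.7 kcal/mol in free energy. Counted over 96 of the class's steps, the correction has a median of -2.3 kcal/mol; the middle four fifths reach from -3.3 kcal/mol to -1.1 kcal/mol; the step told here lies inside that range. With only the electronic barrier of a further step in hand: take off 2.3 kcal/mol, keep 1.2 kcal/mol as margin; at least four of five counted steps lay inside. What the median correction gives here, 76.7 kcal/mol, misses the computed 77.7 kcal/mol by 1.0 kcal/mol: inside the margin.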